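`CC(=O)[N-:2]/[N+:7](C)=[N:8]/C.C/[CH:3]=[CH:4]/C>>CC(=O)[N:2]1[N:7](C)[N:8](C)[C@H:3](C)[C@H:4]1C`

`CC(=O)[N-:2]/[N+:7](C)=[N:8]/C.CO/[CH:4]=[CH:3]/C>>CO[C@H:4]1[N:2](C(C)=O)[N:7](C)[N:8](C)[C@@H:3]1C`

One class holds both reactions shown: taken from left to right as drawn, either one is a 1,3-dipolar cycloaddition of an azimine to an alkene.

The one change sits on C4 of the alkene: the methyl member carries a methyl group there, and the methoxy member carries a methoxy group, its oxygen bonded straight to C4. On the left-hand side of each reaction stand two separate molecules, the azimine and the alkene. The azimine is an open chain of three nitrogens. N2 carries the acetyl group and a formal negative charge, N7 carries a methyl group and a formal positive charge, and N8 carries a methyl group and is double-bonded to N7. The alkene has its double bond between C3 and C4. On the right-hand side stands one neutral molecule with a ring of five atoms: N2, N7, N8, C3 and C4. The new bonds are N8-C3 and N2-C4. N8-N7 drops to a single bond, and C3-C4 drops to a single bond. The changed group sits on C4 on both sides: on the left on a carbon of the double bond, on the right on a ring carbon bonded to N2. C4 is one of the atoms whose bonds change.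

The structures of reactants and products were optimised once, in the gas phase, and both media use them; which member has the lower, that is the more negative, reaction energy is said only for differences above 1.0 kcal/mol; the reaction energies compared are electronic ones, from the single level B3LYP-D3(BJ)/def2-SVP; for both members the reaction energy is taken between the separate, relaxed molecules of the two sides, right-hand side less left-hand side.

The reaction energies in the gas phase are -44.2 kcal/mol (the methyl member) and -50.6 kcal/mol (the methoxy member), so that the methoxy member lies 6.4 kcal/mol lower.

The methyl member's reaction energy in a conductor-like polarizable continuum model of toluene amounts to -41.2 kcal/mol, the methoxy member's to -47.2 kcal/mol; the two differ by 6.0 kcal/mol, with the methoxy member the lower.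

The difference, the methoxy member's reaction energy less the methyl member's, is itself a reaction energy: that of a formal exchange, the methoxy member's reaction run forwards and the methyl member's run backwards.

The step from the gas phase to the conductor-like model of toluene changes the reaction energy of the methyl member by +3.0 kcal/mol and that of the methoxy member by +3.4 kcal/mol; that takes the difference from -6.4 kcal/mol to -6.0 kcal/mol: a change of 0.4 kcal/mol.

From 214 reactions of this class 289 pairs were formed and counted: this change of medium shifts a reaction energy by 3.3 kcal/mol and the difference within a pair by 0.5 kcal/mol, median sizes; in eight pairs out of ten the difference changes by at most 0.9 kcal/mol; for the 224 pairs that can be ranked in the gas phase, the ranking in the conductor-like model of toluene is the same in 207, reversed in none and too close to call in 17; that count includes this pair.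

If a further pair from the class is to be judged, the difference in the gas phase is kept as the estimate in the conductor-like model of toluene, with 0.9 kcal/mol either way covering eight cases out of ten; in 207 of the 224 ranked pairs the lower member stays the same; one reaction energy alone shifts by 3.3 kcal/mol in the median, at least double the 0.5 kcal/mol of a difference; what is measured is the change of medium, not the error of the continuum model.

For this pair the rule is off by 0.4 kcal/mol, a miss within the 0.9 kcal/mol that covers eight pairs in ten; in the gas phase as in the conductor-like model of toluene, the lower reaction energy belongs to the methoxy member.

How often such an estimate holds was counted on some computed cases of the class; for further cases it may hold less often.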